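Bonds to make and break, read straight off `CC(=O)c1ccc([C:7](=[O:6])[CH:10]=[C:2]=[O:5])cc1.FC(F)(F)[CH:4]=[O:8]>>CC(=O)c1ccc([C:7]2=[CH:10][C:2](=[O:5])[O:8][C@@H:4](C(F)(F)F)[O:6]2)cc1`: O6-C4 forms and C2-O8 forms, these are the two new bonds, and no bond breaks outright. As drawn, from left to right, this step is a [4+2] cycloaddition of an alpha-oxoketene with a carbonyl compound to a 1,3-dioxin-4-one.

Atom bookkeeping, for future me, who will have lost the drawing. The alpha-oxoketene is `CC(=O)c1ccc([C:7](=[O:6])[CH:10]=[C:2]=[O:5])cc1`. C7 is a ketone carbon with O6 as its carbonyl oxygen, bonded to an aryl ring on one side and to C10 on the other. C10 carries one hydrogen and is double-bonded to C2. C2 is the ketene carbon, double-bonded to O5, and bears no further group. So the chain O6, C7, C10, C2 is the four-atom component, with O6 and C2 as its ends. The aryl ring on C7 is a benzene ring with an acetyl group para to C7. That acetyl group has no labelled atoms and none of its bonds change.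

The carbonyl compound is `[O:8]=[CH:4]C(F)(F)F`, trifluoroacetaldehyde. C4 is its carbonyl carbon and O8 its oxygen, and C4 bears one hydrogen and the trifluoromethyl group. C4 and O8 are the two-atom component.

Now the connections, which are easy to swap by accident. O6, the ketone oxygen, goes to C4, the aldehyde carbon. O8, the aldehyde oxygen, goes to C2, the ketene carbon. The rest is a shift of double bonds: O6-C7 drops to a single bond, C7-C10 rises to a double bond, C10-C2 drops to a single bond, and C4-O8 drops to a single bond. C2-O5 is drawn double on both sides, so I give it no change of my own.

The product is `CC(=O)c1ccc([C:7]2=[CH:10][C:2](=[O:5])[O:8][C@@H:4](C(F)(F)F)[O:6]2)cc1`, with a ring of six members running C7, C10, C2, O8, C4, O6 and back to C7. In it, C7 keeps the aryl ring and is double-bonded to C10, and C10 keeps its hydrogen. C2 carries O5 as a carbonyl oxygen outside the ring and is bonded to O8, which makes an ester group. C4 sits between the two ring oxygens, O6 and O8, still bearing its hydrogen and the trifluoromethyl group, and it is drawn with a defined configuration.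

How far a bond has come means the share that it has made of its change in Wiberg bond order between the path's two ends; energies are electronic, at B3LYP-D3(BJ)/def2-SVP, in the gas phase, counted from the complex of the two partners. This step's barrier is 6.5 kcal/mol and its reaction energy -26.3 kcal/mol. The saddle point has O6-C4 at 2.06 Å (bond order 0.23) and C2-O8 at 2.17 Å (bond order 0.16). At the saddle point the two forming bonds have come 19% of their way on the mean; its class, 91 steps computed alike, has a median of 24%, with eight of ten from 21% to 31%: this step lies under the lower end of that span. Halved at the median of their reaction energies, -23.1 kcal/mol, these steps show a median of 23% at the saddle points of the more downhill half and of 27% in the other half: in this class the bonds have come less far at the saddle points of the more downhill steps; this step is of the more downhill half. Its class beside two others computed alike, in the order of their median reaction energies; each gives that median and the median of how far the bonds have come at the saddle points: 357 steps of the kind a 1,3-dipolar cycloaddition of a nitrile sulfide to an alkyne: -75.0 kcal/mol, 18%; this step's own class, 91 steps: -23.1 kcal/mol, 24%; 509 steps of the kind a Cope rearrangement: -2.0 kcal/mol, 49%. Eight of ten or more of the steps of this step's class keep within 7 points of its median; allow for as much on a next step of the class; less far the more downhill that next step is.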